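The forecaster had the structures, the bonds that change, the level, the medium and the question, and it had no number from the calculation. The step as drawn is `C[N@@H+:8](Cc1ccccc1)[BH3-:7].O=[C:2]=[O:1]>>C[N:8](Cc1ccccc1)[BH2:7].O=[CH:2][OH:1]`. The step drawn here, read from left to right, is a transfer of two hydrogens from an amine borane to carbon dioxide. Partner A is `[BH3-:7][N@@H+:8](C)Cc1ccccc1`, which bears H7, B7, N8 and H8, and partner B is `O=[C:2]=[O:1]`, which bears O1 and C2. Reading the drawing from left to right, B7 carries H7 and N8 carries H8 in partner A, and B7 stays joined to N8 on the right. H7 ends up on C2, and H8 ends up on O1. So H8-O1 and H7-C2 form, H8-N8 and B7-H7 break, and C2-O1 drops to a single bond. The methyl and benzyl groups on N8 appear unchanged on both sides.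

The forecaster reasoned that the hydride on B7 and the proton on N8 were well matched to the electron-poor carbon and the basic oxygens of partner B. It thought the step feasible but not easy. Partner B would have to bend out of its linear frame, and the forecaster thought the B7-H7 bond fairly strong. The methyl and benzyl groups on N8 should push electron density toward B7 and make the hydride more available. The forecaster judged that the hydride half would be the harder part of the job. The forecaster inferred a single figure for the barrier from these points. It expected B7-H7 to be strongly stretched at the transition state, and it expected H8-N8 to have only started to lengthen, with the proton still largely on N8. The forecaster concluded that these two would balance out and that the transition state would be central.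

Now to the calculation, starting from the two ends of the step. Here the level is M06-2X/def2-TZVP//B3LYP-D3(BJ)/def2-SVP in the gas phase, energies are told in electronic energy and a barrier is measured from the separated molecules, save where something else is named. Between the two sides stands a reaction energy that comes to 0.2 kcal/mol in electronic energy between the separate, relaxed molecules of the two sides at M06-2X/def2-TZVP//B3LYP-D3(BJ)/def2-SVP in the gas phase. The climb can be split into what each partner pays to take its saddle-point shape and what the two get back from each other. The electronic distortion energy of partner B at B3LYP-D3(BJ)/def2-SVP in the gas phase, 42.5 kcal/mol, is smaller than that of partner A, 48.0 kcal/mol. The 48.0 kcal/mol of electronic energy to distort partner A, the 42.5 kcal/mol of electronic energy to distort partner B and the electronic interaction energy of -74.2 kcal/mol between them add up to the barrier of 16.3 kcal/mol in electronic energy above the separated molecules at B3LYP-D3(BJ)/def2-SVP in the gas phase. The same climb can be priced with other methods on the same structures. On the geometries optimised at B3LYP-D3(BJ)/def2-SVP, the saddle point's and those of the minima on both sides, the barrier in electronic energy above the separated molecules in the gas phase comes to 16.3 kcal/mol at B3LYP-D3(BJ)/def2-SVP, 19.0 kcal/mol at B3LYP-D3(BJ)/6-31G(d), 19.8 kcal/mol at ωB97X-D/def2-SVP, 24.4 kcal/mol at ωB97X-D/def2-TZVP and 22.6 kcal/mol at M06-2X/def2-TZVP. The blind forecast of 25.0 kcal/mol for the barrier in electronic energy above the separated molecules at M06-2X/def2-TZVP//B3LYP-D3(BJ)/def2-SVP in the gas phase turned out 2.4 kcal/mol too high.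

Next come the bonds that give up a hydrogen, beginning on the nitrogen side. The computed path has H8-N8 at 1.02 Å at the reactant end of the path and then H8-N8 at 1.26 Å at the transition state. The forecast of 1.10 Å for H8-N8 turned out 0.16 Å too short. The boron side comes next, with B7-H7 at 1.23 Å at the reactant end of the path and then B7-H7 at 1.56 Å at the transition state. The forecast of 1.35 Å for B7-H7 turned out 0.21 Å too short. On the receiving side the optimised structure has H8-O1 at 1.24 Å and H7-C2 at 1.23 Å. Then come H8-O1 at 0.97 Å at the product end of the path and H7-C2 at 1.12 Å.

Lengths alone leave open how much of each bond is made or lost, and for that the bond orders are the thing to read. By bond order is meant the Wiberg bond order in the IAO basis, by charge the IAO charge, at B3LYP-D3(BJ)/def2-SVP. The bond order of H8-N8 at the transition state, 0.45, is larger than that of B7-H7, 0.30. The bond order of H7-C2 at the transition state, 0.62, is larger than that of H8-O1, 0.41. Beside these stand a bond order of 1.36 for C2-O1 at the transition state and a bond order of 0.97 for B7-N8. Electrons pass from one molecule to the other as well. Partner A has given up 0.39 e of charge at the transition state, and partner B has taken up 0.39 e of charge at the transition state. The saddle point carries a single imaginary frequency of 1152i cm-1. The hydrogen on its way from nitrogen to oxygen shows up plainly in that motion. Of the stretching of the four forming and breaking bonds in the imaginary mode, H8-N8 makes up 46%, and of the stretching of the four forming and breaking bonds in the imaginary mode, H8-O1 makes up 45%.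

Progress along each bond comes down to a few percentages. H8-N8 stands at 48% of its change in bond order at the transition state, and B7-H7 stands at 69% of its change in bond order. H8-O1 stands at 49% of its change in bond order, and H7-C2 stands at 69% of its change in bond order. B7-H7 is further along than H8-N8 at the transition state. H7-C2 and B7-H7 are about equally far along at the transition state. Along the path the bonds change in one stage, and the structure at the top has a synchronicity of 0.88 at the transition state. The four forming and breaking bonds have made 59% of their change in bond order on average at the transition state. As to the place of the saddle point on the path, the blind forecast that the transition state would be central holds: the saddle point is central.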